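`C[C:9]1=[C:2](c2ncco2)[CH2:7][CH:1]=[CH:3][CH2:5]1`

I start with what is drawn. The ring holds six carbons. C9 carries a methyl group and C2 carries an oxazole ring. C9 and C2 share a ring double bond. C1 and C3 share the other one. C7 is bonded to C2, and C5 is bonded to C9. Both are methylene carbons. The two hydrogens that will leave are H7 on C7 and H5 on C5.

I write the step out: `C[C:9]1=[C:2](c2ncco2)[CH2:7][CH:1]=[CH:3][CH2:5]1>>C[c:9]1[c:2](-c2ncco2)[cH:7][cH:1][cH:3][cH:5]1.[H][H]`.

The step drawn here, read from left to right, is a loss of dihydrogen from a cyclohexa-1,4-diene to an arene.

So H7-C7 breaks and C5-H5 breaks. H7-H5 forms and leaves as dihydrogen.

What would I have to pay for that? The forecaster reasoned that six electrons would move in one cyclic array. It reasoned that this shift would be allowed. The forecaster expected the cost to come from stretching two strong bonds while the new bond would still be weak. It expected the gain of the finished ring to arrive only late. The forecaster mistakenly judged the methyl and oxazole groups to be remote from the breaking bonds, though they sit on the carbons next to C5 and C7. It thought they would change the energetics only slightly. The forecaster reasoned that trading two bonds to hydrogen for one new bond would run downhill with the gain of the finished ring. It argued, mistakenly, that the bare electronic value would be more negative than the familiar thermochemical one, though losing dihydrogen lowers the zero-point energy and so leaves the electronic value the higher of the two.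

Now I need an energy. What follows is electronic energy at ωB97M-V/def2-TZVP on geometries from B3LYP-D3(BJ)/def2-SVP in the gas phase wherever nothing else is named, with each barrier counted from the reactant at its lowest located minimum. The calculation assigns the saddle point a barrier of 49.2 kcal/mol in electronic energy above the reactant at its lowest located minimum at ωB97M-V/def2-TZVP//B3LYP-D3(BJ)/def2-SVP in the gas phase.

The blind forecast of 44.0 kcal/mol for the barrier in electronic energy above the reactant at its lowest located minimum at ωB97M-V/def2-TZVP//B3LYP-D3(BJ)/def2-SVP in the gas phase lies 5.2 kcal/mol under the calculated value.

That is my starting figure. I keep the saddle point fixed and change only the kind of energy. Zero-point energy is the vibrational energy a molecule keeps even at absolute zero. With that term I get a barrier of 44.6 kcal/mol in electronic energy with zero-point energy above the reactant at its lowest located minimum at ωB97M-V/def2-TZVP//B3LYP-D3(BJ)/def2-SVP in the gas phase. Enthalpy comes next, with a barrier of 44.1 kcal/mol in enthalpy above the reactant at its lowest located minimum at ωB97M-V/def2-TZVP//B3LYP-D3(BJ)/def2-SVP in the gas phase. Free energy brings a barrier of 45.0 kcal/mol in free energy (harmonic, 1 atm) above the reactant at its lowest located minimum at ωB97M-V/def2-TZVP//B3LYP-D3(BJ)/def2-SVP in the gas phase. The treatment of the low modes brings a barrier of 45.0 kcal/mol in free energy (low modes after Grimme, 1 atm) above the reactant at its lowest located minimum at ωB97M-V/def2-TZVP//B3LYP-D3(BJ)/def2-SVP in the gas phase. The other standard state brings a barrier of 45.0 kcal/mol in free energy (low modes after Grimme, 1 M) above the reactant at its lowest located minimum at ωB97M-V/def2-TZVP//B3LYP-D3(BJ)/def2-SVP in the gas phase.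

Now I keep the geometries and change the method. The barrier in electronic energy above the reactant at its lowest located minimum in the gas phase, always with the saddle point and the minima on both sides as optimised at B3LYP-D3(BJ)/def2-SVP, comes to 45.5 kcal/mol at B3LYP-D3(BJ)/def2-SVP, 50.3 kcal/mol at B3LYP/6-31G(d), 45.8 kcal/mol at B3LYP-D3(BJ)/def2-TZVP and 49.2 kcal/mol at ωB97M-V/def2-TZVP. I compare each with the geometry's own level. In electronic energy in the gas phase, the change from B3LYP-D3(BJ)/def2-SVP to B3LYP/6-31G(d)//B3LYP-D3(BJ)/def2-SVP raises the barrier, counted from the reactant at its lowest located minimum, by 4.8 kcal/mol. In electronic energy in the gas phase, the change from B3LYP-D3(BJ)/def2-SVP to B3LYP-D3(BJ)/def2-TZVP//B3LYP-D3(BJ)/def2-SVP moves the barrier, counted from the reactant at its lowest located minimum, by 0.3 kcal/mol, which counts as about the same.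

Continuum solvent comes last. Going from the gas phase to a conductor-like polarizable continuum model of acetonitrile at B3LYP-D3(BJ)/def2-SVP, in electronic energy, moves the barrier, counted from the reactant at its lowest located minimum, by 0.2 kcal/mol, which counts as about the same. Going from the gas phase to the SMD (solvation model based on density) continuum model of acetonitrile at B3LYP-D3(BJ)/def2-SVP, in electronic energy, moves the barrier, counted from the reactant at its lowest located minimum, by 0.2 kcal/mol, which counts as about the same. Going from the gas phase to a conductor-like polarizable continuum model of toluene at B3LYP-D3(BJ)/def2-SVP, in electronic energy, moves the barrier, counted from the reactant at its lowest located minimum, by 0.1 kcal/mol, which counts as about the same. Going from the gas phase to the SMD (solvation model based on density) continuum model of toluene at B3LYP-D3(BJ)/def2-SVP, in electronic energy, moves the barrier, counted from the reactant at its lowest located minimum, by 0.3 kcal/mol, which counts as about the same.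

Where does the step lead? I note a reaction energy in electronic energy between the minima at the two ends of the path at ωB97M-V/def2-TZVP//B3LYP-D3(BJ)/def2-SVP in the gas phase that comes to 0.5 kcal/mol. I also note a reaction energy in electronic energy between the minima at the two ends of the path at B3LYP-D3(BJ)/def2-SVP in the gas phase that comes to -2.2 kcal/mol. I take a reaction energy in electronic energy between the separate, relaxed molecules of the two sides at ωB97M-V/def2-TZVP//B3LYP-D3(BJ)/def2-SVP in the gas phase that comes to 1.7 kcal/mol.

The blind forecast of -12.0 kcal/mol for the reaction energy in electronic energy between the separate, relaxed molecules of the two sides at ωB97M-V/def2-TZVP//B3LYP-D3(BJ)/def2-SVP in the gas phase lies 13.7 kcal/mol under the calculated value.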